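Let us put the molecule on the board and read it slowly: `CC(=O)[CH2:5][C@H:3](c1ccccc1)[O:7][C:2](C)=[O:6]`. C3 carries three things we care about: the phenyl ring, the acetate oxygen O7 and its neighbour C5. C5 is a methylene group, H5 is one of its two hydrogens, and its other substituent is the acetyl group. Inside the acetate, C2 is bonded to O7 and to the carbonyl oxygen O6, and C2 also bears a methyl group. Look at where O6 can reach: across the acetate, back toward H5.

Now the whole change as drawn: `CC(=O)[CH2:5][C@H:3](c1ccccc1)[O:7][C:2](C)=[O:6]>>CC(=O)/[CH:5]=[CH:3]\c1ccccc1.C[C:2](=[O:7])[OH:6]`. H5-O6 forms. H5-C5 breaks, and C3-O7 breaks. C5-C3 rises to a double bond, O7-C2 rises to a double bond, and C2-O6 drops to a single bond. The reacting atoms C3, O7, C2, O6, H5 and C5 form a ring of six atoms at the transition state, and there the carbonyl of the acetyl group on C5 is s-cis to the forming C5-C3 double bond on each of the two paths we have.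

The bonds are the same on both paths, so the fork lies in the alkene that comes out. The Z-alkene path ends in `CC(=O)/C=C\c1ccccc1`, with the phenyl ring and the acetyl group on the same side of the new double bond. The E-alkene path ends in `CC(=O)/C=C/c1ccccc1`, with those two groups on opposite sides. Each path also gives acetic acid, `CC(=O)O`.

What can one say from the drawings alone? Here the forecaster pictured an alkene already taking shape at the transition state. It reasoned that the substituents would begin to feel the planar arrangement of the product there. On the Z-alkene path the phenyl ring and the acetyl group should be forced toward the same side, and that should bring the ring into contact with the carbonyl and its methyl. One or both groups might also twist out of conjugation with the developing alkene. On the E-alkene path the two groups would lie on opposite sides, and the phenyl ring could stay roughly coplanar with the forming double bond. The forecaster thought that the ring would stabilise the partial positive character at C3, and that the acetyl group would conjugate from the other side and help to acidify H5. The forecaster expected that the E-alkene path would have the lower barrier, and it guessed a definite size for the gap between the two.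

What follows is electronic energy at ωB97M-V/def2-TZVP on geometries from B3LYP-D3(BJ)/def2-SVP in the gas phase wherever nothing else is named, with each barrier counted from the reactant at its lowest located minimum. As for the ordering of the two barriers, the blind forecast that the E-alkene path would have the lower barrier holds: the barrier in electronic energy above the reactant at its lowest located minimum at ωB97M-V/def2-TZVP//B3LYP-D3(BJ)/def2-SVP in the gas phase on the E-alkene path, 40.4 kcal/mol, is lower than that on the Z-alkene path, 47.1 kcal/mol. The blind forecast of 3.0 kcal/mol for the gap by which the E-alkene path would lie below the other, both barriers taken in electronic energy above the reactant at its lowest located minimum at ωB97M-V/def2-TZVP//B3LYP-D3(BJ)/def2-SVP in the gas phase, came out 3.7 kcal/mol too small.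

Let us now walk up each path to its saddle point and ask how long the changing bonds are. By bond order is meant the Wiberg bond order in the IAO basis, at B3LYP-D3(BJ)/def2-SVP. The Z-alkene saddle point shows H5-O6 at 1.30 Å and H5-C5 at 1.32 Å and C3-O7 at 2.01 Å at the Z-alkene transition state, and C3-O7 stands at 60% of its change in bond order. Its E-alkene counterpart shows H5-O6 at 1.26 Å and H5-C5 at 1.35 Å and C3-O7 at 1.93 Å at the E-alkene transition state, and C3-O7 stands at 54% of its change in bond order. The transition state is central in both paths.

Back to the barriers for the verdict. The E-alkene path is favoured over the Z-alkene path, of the paths computed, and the barrier in electronic energy above the reactant at its lowest located minimum at ωB97M-V/def2-TZVP//B3LYP-D3(BJ)/def2-SVP in the gas phase of the E-alkene path lies 6.7 kcal/mol below that of the Z-alkene path.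

What sets the two saddle points apart? We begin with the hydrogen in transit and the bonds around it. The two paths are about the same in the H5-C5 distance, the share of its change in bond order that H5-O6 has made and the share of its change in bond order that H5-C5 has made, all at the transition state. Now we put the remaining distances side by side. H5-O6 at the E-alkene transition state, 1.26 Å, is shorter than that bond at the Z-alkene transition state, 1.30 Å. For the carbon-oxygen bond that is breaking, C3-O7 at the Z-alkene transition state, 2.01 Å, is longer than that bond at the E-alkene transition state, 1.93 Å. On the same bond, the share of its change in bond order that C3-O7 has made at the Z-alkene transition state, 60%, is larger than that at the E-alkene transition state, 54%.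

We turn next to the products of each path, the alkene and acetic acid apart from each other. The reaction energy in electronic energy between the separate, relaxed molecules of the two sides at ωB97M-V/def2-TZVP//B3LYP-D3(BJ)/def2-SVP in the gas phase on the E-alkene path, 13.7 kcal/mol, is lower than that on the Z-alkene path, 19.0 kcal/mol. Beside the barriers already on the board we write one more pair: the barrier in electronic energy above the reactant at its lowest located minimum at B3LYP-D3(BJ)/def2-SVP in the gas phase on the Z-alkene path, 40.2 kcal/mol, is higher than that on the E-alkene path, 35.4 kcal/mol.

Does the C3-O7 distance at the transition state go along with the barrier here?

In this pair the lower barrier in electronic energy above the reactant at its lowest located minimum at ωB97M-V/def2-TZVP//B3LYP-D3(BJ)/def2-SVP in the gas phase goes with the shorter C3-O7 distance at the transition state.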